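Which groups sit on or next to the reacting atoms in `O=[N+]([O-])c1cccc([C:1]#[N+:6][S-:5])c1.CS[CH:7]=[CH2:4]>>CS[C@H:7]1[C:1](c2cccc([N+](=O)[O-])c2)=[N:6][S:5][CH2:4]1`? Two molecules stand on the left. One is the nitrile sulfide `O=[N+]([O-])c1cccc([C:1]#[N+:6][S-:5])c1`, with the chain C1, N6, S5. C1 is triple-bonded to N6, N6 carries a formal positive charge, and S5, at the end of the chain, carries a formal negative charge. C1 bears a phenyl ring, and that ring carries a nitro group meta to C1. N6 and S5 are bonded only to their neighbours in the chain. The other molecule is the alkene `[CH2:4]=[CH:7]SC`, in which C7 and C4 share a double bond. C7 bears one hydrogen and a methylthio group, attached through its sulfur. C4 is a methylene end with two hydrogens.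

What kind of step is this?

As drawn, from left to right, this step is a 1,3-dipolar cycloaddition of a nitrile sulfide to an alkene.

Which new bonds appear, and between which atoms? Two bonds form. C1-C7 joins the carbon bearing the aryl ring to the carbon bearing the methylthio group. S5-C4 joins the terminal sulfur of the chain to the methylene carbon. No bond breaks in this step.

Which bonds keep their atoms and change their drawn order? C7-C4 drops to a single bond. C1-N6, drawn triple on the left, is drawn double on the right. The nitrogen-sulfur bond is drawn single on both sides, and the formal charges on N6 and S5 are gone from the product.

What does the product look like? It holds a five-membered ring of three carbons, one nitrogen and one sulfur. Going round that ring, C1 is double-bonded to N6, N6 is bonded to S5, S5 to C4, C4 to C7, and C7 to C1.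

Where do the groups end up? The aryl ring stays on C1 and the methylthio group stays on C7, so these two groups now sit on neighbouring ring atoms. C7 also keeps its hydrogen and is a stereocentre in the product, drawn with one configuration. C4 is a ring methylene, bonded to S5 and C7.

Energies are electronic, at B3LYP-D3(BJ)/def2-SVP in the gas phase, counted from the complex of the two partners; how far a bond has come means the share made of its change in Wiberg bond order between the path's two ends. The step has a barrier of 14.9 kcal/mol and a reaction energy of -36.5 kcal/mol. At the saddle point C1-C7 measures 2.29 Å (bond order 0.28) and S5-C4 measures 2.66 Å (bond order 0.29).

There the two forming bonds have come 29% of their way on the mean; in its class, 410 steps computed alike, the median is 27% and eight of ten lie between 22% and 32%: this step lies inside that span. Of these steps the half with a reaction energy of -33.6 kcal/mol or under has its saddle points at a median of 26%, the other half at 29%: in this class the bonds have come less far at the saddle points of the more downhill steps; this step is of the more downhill half. Its class beside two others computed alike, in the order of their median reaction energies; each gives that median and the median of how far the bonds have come at the saddle points: this step's class, 410 steps: -33.6 kcal/mol, 27%; a [2+2] cycloaddition of two ketenes to a cyclobutane-1,3-dione, 68 steps: -27.8 kcal/mol, 39%; a 1,5-shift of an acyl group between the two oxygens of an enol ester of a 1,3-dicarbonyl compound, 73 steps: +0.3 kcal/mol, 50%. Eight of ten or more of the steps of this step's class keep within 5 points of its median; allow for as much on a next step of the class; less far the more downhill that next step is. With the geometries unchanged, a better level, ωB97M-V/def2-TZVP, gives this step a reaction energy of -45.7 kcal/mol. At ωB97M-V/def2-TZVP the median reaction energy for this step's class would be about -44 kcal/mol in place of -33.6 kcal/mol.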